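Before any energy is asked for, look at the drawing: `CC(C)(C)OC(=O)[C:5]([CH2:8][O:6][CH:3]=[CH2:2])=[CH2:7]`. The ester group, with its tert-butyl end, stands on C5. C5 is doubly bonded to the methylene end C7 and singly bonded to C8, and C8 is bonded to O6. O6 is bonded to C3, and C3 is doubly bonded to the methylene end C2. Besides these links, C2, C3, C7 and C8 carry only hydrogen, and the ester group is the one substituent on the chain.

Which bonds have to change? The reaction as drawn is `CC(C)(C)OC(=O)[C:5]([CH2:8][O:6][CH:3]=[CH2:2])=[CH2:7]>>CC(C)(C)OC(=O)[C:5](=[CH2:8])[CH2:7][CH2:2][CH:3]=[O:6]`. C2-C7 forms and O6-C8 breaks. C3-O6 rises to a double bond and C8-C5 rises to a double bond, while C2-C3 drops to a single bond and C5-C7 drops to a single bond.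

Is there a fork at all, if the bonds are the same? There is one, and it lies in the shape of the transition state. The reacting atoms form a ring of six atoms on both paths. At the saddle point of one path they lie roughly as in the chair form of cyclohexane, and at that of the other roughly as in the boat form. The two paths go by these names, chair and boat.

What should the structures alone lead one to expect? The forecaster reasoned that the chair would keep the two fragments staggered. It reasoned that the boat would lay the two halves over one another and, mistakenly, that it would bring the hydrogens on C3 and C8 close; a boat instead brings the middle atoms, C3 and C5, face to face. The forecaster judged that the ester group on C5 would neither penalize nor rescue the boat appreciably. The forecaster expected that the chair path would have the lower barrier. It expected that nothing would relieve the boat and that a definite gap would separate the two barriers.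

The setting, unless another is named: electronic energy, ωB97M-V/def2-TZVP//B3LYP-D3(BJ)/def2-SVP, the gas phase, with a barrier measured from the reactant at its lowest located minimum. The blind forecast that the chair path would have the lower barrier holds: the barrier in electronic energy above the reactant at its lowest located minimum at ωB97M-V/def2-TZVP//B3LYP-D3(BJ)/def2-SVP in the gas phase on the chair path, 29.6 kcal/mol, is lower than that on the boat path, 35.1 kcal/mol. As to the size of the separation, the blind forecast of 4.0 kcal/mol for the gap by which the chair path would lie below the other, both barriers taken in electronic energy above the reactant at its lowest located minimum at ωB97M-V/def2-TZVP//B3LYP-D3(BJ)/def2-SVP in the gas phase, came out 1.5 kcal/mol too small, which counts as a hit.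

Does the calculation name a path, and by how much? The chair path is favoured over the boat path, of the paths computed, and the barrier in electronic energy above the reactant at its lowest located minimum at ωB97M-V/def2-TZVP//B3LYP-D3(BJ)/def2-SVP in the gas phase of the boat path lies 5.5 kcal/mol above that of the chair path.

Is the separation tied to the level of the energies? The barrier in electronic energy above the reactant at its lowest located minimum at B3LYP-D3(BJ)/def2-SVP in the gas phase on the boat path, 30.5 kcal/mol, is higher than that on the chair path, 26.0 kcal/mol.

What of the far end of each path? The reaction energy in electronic energy between the reactant and the product, each at its lowest located minimum at ωB97M-V/def2-TZVP//B3LYP-D3(BJ)/def2-SVP in the gas phase on the chair path, -18.1 kcal/mol, and that on the boat path, -18.1 kcal/mol, are about the same.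

Next come the saddle points themselves, and first a convention: by bond order is meant the Wiberg bond order in the IAO basis, by charge the IAO charge, at B3LYP-D3(BJ)/def2-SVP. Where on each path do they stand? The transition state is central in both paths. What of the charges on the reacting atoms? The two paths are about the same in the charge on O6, the charge on C8 and the charge on C7, all at the transition state. The atom left to inspect is C2, and the charge on C2 at the boat transition state, -0.34 e, is more negative than that at the chair transition state, -0.31 e.

How far apart are the atoms of the two changing bonds? The chair structure has C2-C7 at 2.23 Å and O6-C8 at 1.82 Å at the chair transition state. The boat structure has C2-C7 at 2.29 Å and O6-C8 at 1.86 Å at the boat transition state.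

Does the barrier go along with the C2-C7 distance at the transition state?

In this pair the lower barrier in electronic energy above the reactant at its lowest located minimum at ωB97M-V/def2-TZVP//B3LYP-D3(BJ)/def2-SVP in the gas phase goes with the shorter C2-C7 distance at the transition state.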